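I start with the drawing: `CS[C:1](=[S:9])[O:8][c:7]1ccc(-c2ncco2)cc1>>CS[C:1]([S:9][c:7]1ccc(-c2ncco2)cc1)=[O:8]`. C1 carries three groups: a methylthio group, S9 through a double bond, and O8 through a single bond. O8 links C1 to C7, a carbon of the benzene ring. The benzene ring has a second substituent, para to that oxygen: a five-membered ring with one oxygen and one nitrogen.

Now the product side. S9 sits on C7, and C1 holds O8 through a double bond. So I commit to the list of changes. C7-S9 forms. C7-O8 breaks. O8-C1 rises to a double bond. C1-S9 drops to a single bond. The methylthio group stays on C1. The step drawn here, read from left to right, is a 1,3 shift of an aryl group from oxygen to sulfur in O-aryl thiono compounds.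

I have four open questions. How long are the two reacting bonds at the transition state? Which of them has come further? How high is the climb? Where does the step end?

I take the transition state now. It has a single imaginary frequency of 568i cm-1. For scale, the path starts with C7-O8 measuring 1.39 Å at the reactant end of the path and ends with C7-S9 measuring 1.78 Å at the product end of the path. The optimised structure has lengths of 2.30 Å for C7-S9 and 1.86 Å for C7-O8 at the transition state.

Lengths alone leave me short of a measure of progress, so I turn to bond orders. Charges are IAO charges and bond orders are Wiberg bond orders in the IAO basis, at B3LYP-D3(BJ)/def2-SVP. C7-S9 has covered 52% of the way to its product bond order at the transition state, and C7-O8 has covered 54% of the way to its product bond order. Which bond has come further, then? At the transition state, C7-O8 and C7-S9 are about equally far along. This is a central transition state.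

What about the two bonds at C1? This structure has an O8-C1 bond order of 1.42 at the transition state and a C1-S9 bond order of 1.32.

Next I track the charge on the two heteroatoms. For oxygen I set a charge of -0.29 e on O8 at the reactant end of the path beside a charge of -0.37 e on O8 at the transition state. For sulfur I set a charge of -0.15 e on S9 at the reactant end of the path beside a charge of -0.03 e on S9 at the transition state.

Does anything sit between the two ends of the path? The path runs in one stage.

That leaves the energies. Unless something else is named, barriers are counted from the minimum at the reactant end of the path and given in electronic energy, in the gas phase, at PBE0-D3(BJ)/def2-TZVP//B3LYP-D3(BJ)/def2-SVP. For the climb, the calculation gives a barrier of 37.9 kcal/mol in electronic energy above the minimum at the reactant end of the path at PBE0-D3(BJ)/def2-TZVP//B3LYP-D3(BJ)/def2-SVP in the gas phase.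

Last question: where does the step end? I arrive at a reaction energy that comes to -15.7 kcal/mol in electronic energy between the minima at the two ends of the path at PBE0-D3(BJ)/def2-TZVP//B3LYP-D3(BJ)/def2-SVP in the gas phase.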